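Bonds to track in `CS[C:6]1=[CH:10][C@H:7]2[C:8](=O)[O:2][C@:11]1(c1ccccc1)[CH:9]=[CH:1]2>>O=[C:8]=[O:2].CS[c:6]1[c:11](-c2ccccc2)[cH:9][cH:1][cH:7][cH:10]1`: C7-C8 and C11-O2 are the two to break, and no pair of atoms gets a new bond. The step drawn here, read from left to right, is a retro-Diels-Alder loss of carbon dioxide from the bicyclic adduct of a 2-pyrone and an alkyne.

The left side is one molecule, a bicycle with C7 and C11 as bridgeheads. Three bridges of two atoms each join them. One runs through C10 and C6, with C10-C6 drawn double. One runs through C1 and C9, with C1-C9 drawn double. The third runs through C8 and O2 and is a cyclic ester group: C7 carries the carbonyl carbon C8, and C11 carries the ring oxygen O2. C7 holds one hydrogen. C11 holds no hydrogen, and its fourth bond goes to a phenyl group. C6 bears a methylthio group, and C8 bears the carbonyl oxygen, which has no label.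

The right side is two molecules. One is carbon dioxide, made up of C8, O2 and the carbonyl oxygen; O2-C8 gains double-bond character there. The other is a biphenyl with a methylthio group. Its new benzene ring runs C6, C11, C9, C1, C7, C10, with the methylthio group on C6 right next to the phenyl group on C11, and C9, C1, C7 and C10 each bear one hydrogen. C7-C1, C7-C10, C9-C11 and C11-C6, each drawn single on the left, gain double-bond character in that ring. C1-C9 and C10-C6, drawn double on the left, become bonds of the benzene ring.

One set of geometries, optimised at B3LYP-D3(BJ)/def2-SVP, serves both levels; by reaction energy is meant the difference between the separate, relaxed molecules of the two sides; electronic energies in the gas phase are used throughout. The reaction energy of this step is -45.6 kcal/mol at B3LYP-D3(BJ)/def2-SVP, -50.7 kcal/mol at B3LYP-D3(BJ)/def2-TZVP; that is a shift of -5.1 kcal/mol. Over 367 counted steps of this class, the median shift is -5.2 kcal/mol, with eight of ten between -6.1 kcal/mol and -4.8 kcal/mol; this step is among those counted and lies inside that span. For a further step of this class, the reaction energy at B3LYP-D3(BJ)/def2-TZVP is estimated as the one at B3LYP-D3(BJ)/def2-SVP less 5.2 kcal/mol, give or take 0.9 kcal/mol (how far the span above reaches from its median); the margin is on the shift between the two levels alone, not on how accurate either level is. Applied to this step, the rule turns -45.6 kcal/mol into -50.8 kcal/mol (less 5.2 kcal/mol), where B3LYP-D3(BJ)/def2-TZVP gives -50.7 kcal/mol; 0.1 kcal/mol apart, inside the margin. This step's reaction energy is better taken from ωB97M-V/def2-TZVP, which on the same geometries gives -41.1 kcal/mol.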